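`CCC(=O)[C:8]1=[C:5](OC)[CH2:2][C:4](=O)[O:1][CH2:6]1`

Notes to self on what "the barrier" means for this ring.

The reactant is a six-membered ring with one oxygen in it. C8 carries the propanoyl group and is double-bonded to C5, which carries the methoxy group. C2 is a methylene group between C5 and the ring carbonyl carbon C4. C4 is bonded to the ring oxygen O1, O1 is bonded to the methylene carbon C6, and C6 is joined to C8.

Written out, the step is `CCC(=O)[C:8]1=[C:5](OC)[CH2:2][C:4](=O)[O:1][CH2:6]1>>CCC(=O)[C:8]([C:5](OC)=[CH2:2])=[CH2:6].O=[C:4]=[O:1]`.

Two bonds break: C2-C4 and C6-O1. C2-C5 rises to a double bond, C8-C6 rises to a double bond and O1-C4 rises to a double bond, while C5-C8 drops to a single bond. The step drawn here, read from left to right, is a retro-hetero-Diels-Alder loss of carbon dioxide from a 3,6-dihydro-2-pyranone to a diene.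

How high is the saddle point of this step? From which zero is that height counted? What becomes of the number at other levels, and with solvent? And where does the step end?

Unless something else is named, an energy here is an electronic energy at ωB97M-V/def2-TZVP on geometries from B3LYP-D3(BJ)/def2-SVP in the gas phase, and a barrier is counted from the reactant at its lowest located minimum. In the calculation, the step has a barrier in electronic energy above the reactant at its lowest located minimum at ωB97M-V/def2-TZVP//B3LYP-D3(BJ)/def2-SVP in the gas phase that comes to 37.7 kcal/mol.

Now the zero. The left side of the drawing holds one molecule, so the count begins at that molecule. The minimum at the reactant end of the path is a starting point of its own, and from it the calculation has a barrier in electronic energy above the minimum at the reactant end of the path at ωB97M-V/def2-TZVP//B3LYP-D3(BJ)/def2-SVP in the gas phase that comes to 37.7 kcal/mol.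

Next question: what do other levels make of the same structures? With the saddle point and the minima on both sides kept as optimised at B3LYP-D3(BJ)/def2-SVP, the barrier in electronic energy above the reactant at its lowest located minimum in the gas phase comes to 34.1 kcal/mol at B3LYP-D3(BJ)/def2-SVP, 31.0 kcal/mol at B3LYP-D3(BJ)/def2-TZVP, 38.5 kcal/mol at M06-2X/6-311+G(d,p), 40.4 kcal/mol at ωB97X-D/def2-SVP and 37.7 kcal/mol at ωB97M-V/def2-TZVP.

Now the shifts against the geometry's own level, one at a time. Going from B3LYP-D3(BJ)/def2-SVP to B3LYP-D3(BJ)/def2-TZVP//B3LYP-D3(BJ)/def2-SVP, in electronic energy in the gas phase, lowers the barrier, counted from the reactant at its lowest located minimum, by 3.1 kcal/mol. Next on my list, going from B3LYP-D3(BJ)/def2-SVP to M06-2X/6-311+G(d,p)//B3LYP-D3(BJ)/def2-SVP, in electronic energy in the gas phase, raises the barrier, counted from the reactant at its lowest located minimum, by 4.4 kcal/mol. The third entry: going from B3LYP-D3(BJ)/def2-SVP to ωB97X-D/def2-SVP//B3LYP-D3(BJ)/def2-SVP, in electronic energy in the gas phase, raises the barrier, counted from the reactant at its lowest located minimum, by 6.3 kcal/mol.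

Solvent comes last, with two media and two models for each. Going from the gas phase to a conductor-like polarizable continuum model of acetonitrile at B3LYP-D3(BJ)/def2-SVP, in electronic energy, lowers the barrier, counted from the reactant at its lowest located minimum, by 2.4 kcal/mol, and going from the gas phase to the SMD (solvation model based on density) continuum model of acetonitrile at B3LYP-D3(BJ)/def2-SVP, in electronic energy, lowers the barrier, counted from the reactant at its lowest located minimum, by 1.4 kcal/mol. For the other medium, going from the gas phase to a conductor-like polarizable continuum model of toluene at B3LYP-D3(BJ)/def2-SVP, in electronic energy, lowers the barrier, counted from the reactant at its lowest located minimum, by 1.3 kcal/mol, and going from the gas phase to the SMD (solvation model based on density) continuum model of toluene at B3LYP-D3(BJ)/def2-SVP, in electronic energy, moves the barrier, counted from the reactant at its lowest located minimum, by 0.3 kcal/mol, which counts as about the same.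

Where does the step lead? The path has a reaction energy of 0.8 kcal/mol in electronic energy between the minima at the two ends of the path at B3LYP-D3(BJ)/def2-SVP in the gas phase. The step shows a reaction energy of -0.6 kcal/mol in electronic energy between the minima at the two ends of the path at ωB97M-V/def2-TZVP//B3LYP-D3(BJ)/def2-SVP in the gas phase.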